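I look at the step as drawn: `C[CH2:4][C:9](C)(O)[OH:5].C[N:7]=[O:6]>>C[C:9](O)=[O:5].C[N:7]([OH:6])[CH2:4]C`. The forecaster reasoned at once that this should be a cyclic group transfer. It pictured the ethyl group passing to nitrogen and the hydroxyl hydrogen passing to oxygen. It pictured six atoms in the ring: C4, C9, O5, H5, O6 and N7.

I pin the molecules down now. Partner A is `C[CH2:4][C:9](C)(O)[OH:5]`, which bears H5, C4, O5 and C9, and partner B is `C[N:7]=[O:6]`, which bears O6 and N7. C9 carries a methyl group, two hydroxyl groups and the ethyl group through C4. N7 carries a methyl group and a double bond to O6. I write the changes down. C4-N7 forms and O6-H5 forms. C4-C9 breaks and H5-O5 breaks. C9-O5 rises to a double bond. N7-O6 drops to a single bond.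

Now the cost. The forecaster reasoned that moving a saturated carbon through a cyclic transition state should be costly. It reasoned that the moving carbon would be bonded partly to two atoms at once through a single lobe. It argued that neither the breaking bond nor the forming bond could then be well developed. The forecaster thought that the strong carbon-carbon bond would add to the bill. It expected the new carbonyl and the weak nitrogen-oxygen pi bond to help only moderately. It guessed one figure for the barrier.

Then the geometry. The forecaster expected the proton transfer to be the easy part. It expected H5 to stand close to O6 at the transition state. It expected C4-C9 to be stretched by then. It guessed a length for each of those two bonds. It reasoned that an advanced proton and a carbon in mid-transfer should put the transition state near the middle of the path.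

I open the calculation. The level is ωB97M-V/def2-TZVP//B3LYP-D3(BJ)/def2-SVP in the gas phase and the energies are given in electronic energy, unless something else is named; a barrier is counted from the complex of the two partners. I begin with what it costs to bend the molecules into the saddle-point shape. The electronic distortion energy of partner B at B3LYP-D3(BJ)/def2-SVP in the gas phase, 4.5 kcal/mol, is smaller than that of partner A, 75.5 kcal/mol. Against that stands an electronic interaction energy of -26.9 kcal/mol between the two distorted partners at the transition state at B3LYP-D3(BJ)/def2-SVP in the gas phase. The 75.5 kcal/mol of electronic energy to distort partner A, the 4.5 kcal/mol of electronic energy to distort partner B and the electronic interaction energy of -26.9 kcal/mol between them add up to the barrier of 53.1 kcal/mol in electronic energy above the separated molecules at B3LYP-D3(BJ)/def2-SVP in the gas phase.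

The height I came for is next. The step carries a barrier of 72.6 kcal/mol in electronic energy above the complex of the two partners at ωB97M-V/def2-TZVP//B3LYP-D3(BJ)/def2-SVP in the gas phase. The blind forecast of 45.0 kcal/mol for the barrier in electronic energy above the complex of the two partners at ωB97M-V/def2-TZVP//B3LYP-D3(BJ)/def2-SVP in the gas phase was 27.6 kcal/mol too low.

I go to the geometry of the saddle point. For C4-C9 I have a C4-C9 distance of 1.53 Å at the reactant end of the path and a C4-C9 distance of 2.25 Å at the transition state. The forecast of 2.15 Å for C4-C9 was 0.10 Å too short, which counts as a hit. The bond to hydrogen on the acceptor oxygen is my next stop. Here I read an O6-H5 distance of 0.99 Å at the product end of the path and an O6-H5 distance of 1.28 Å at the transition state. Concerning this bond, the forecast of 1.15 Å for O6-H5 was 0.13 Å too short. The two remaining distances complete the ring: the calculation has a C4-N7 distance of 2.24 Å and an H5-O5 distance of 1.10 Å.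

Which way does charge run? I check the orbitals. The gap from the HOMO of partner A to the LUMO of partner B at B3LYP-D3(BJ)/def2-SVP, 5.1 eV, is smaller than the gap from the HOMO of partner B to the LUMO of partner A at B3LYP-D3(BJ)/def2-SVP, 7.3 eV. I fix my terms for charge and bond order. The charges are IAO charges and the bond orders are of Wiberg's kind, in the IAO basis, at B3LYP-D3(BJ)/def2-SVP. Partner A has given up 0.19 e of charge at the transition state, and partner B has taken up 0.19 e of charge at the transition state.

One question remains: how far has each bond come? I take the breaking bonds. C4-C9 has made 58% of its change in bond order at the transition state, and H5-O5 has made 42% of its change in bond order. Now the forming bonds: C4-N7 has made 36% of its change in bond order, and O6-H5 has made 43% of its change in bond order. C4-C9 is further along than C4-N7 at the transition state. The four forming and breaking bonds have made 45% of their change in bond order on average at the transition state. Along the path the bonds change in one stage. The blind forecast that the transition state would be central holds: the saddle point is central.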